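Bonds to make and break in `Fc1ccccc1[NH2+:1][BH3-:5].C[CH:2]=[O:6]>>Fc1ccccc1[NH:1][BH2:5].C[CH2:2][OH:6]`: H1-O6 and H5-C2 form, H1-N1 and B5-H5 break. As drawn, from left to right, this step is a transfer of two hydrogens from an amine borane to a carbonyl group. The amine borane is `[BH3-:5][NH2+:1]c1ccccc1F`: N1 carries a formal plus charge and B5, bonded to it, a formal minus charge. N1 also bears H1, one further hydrogen and a benzene ring, with fluorine on the ring carbon next to the one bonded to N1. B5 bears H5 and two further hydrogens. The carbonyl partner is acetaldehyde, `C[CH:2]=[O:6]`: C2 carries a methyl group and one hydrogen, and is drawn doubly bonded to O6. H5 passes from B5 to C2, and H1 passes from N1 to O6. C2-O6 drops to a single bond. On the product side, `C[CH2:2][OH:6]` is ethanol, with the former H5 on C2 and H1 as the hydroxyl hydrogen on O6. The other product, `[BH2:5][NH:1]c1ccccc1F`, has no formal charges, with one hydrogen on N1 and two on B5. Every barrier is taken from the separated molecules; the level is B3LYP-D3(BJ)/def2-SVP throughout, and the kind of energy is electronic; the geometries are those optimised in the gas phase, and a solvent model enters by single-point energies on them. In a conductor-like polarizable continuum model of acetonitrile this step's barrier is 5.7 kcal/mol; in the SMD (solvation model based on density) continuum model of acetonitrile it is 6.8 kcal/mol; the shift with the change of model is +1.1 kcal/mol. With 292 steps of this class counted, the same change of model shifts the barrier by +1.4 kcal/mol in the median, and by +1.1 kcal/mol to +1.6 kcal/mol in eight of ten; this step belongs to those counted and lies at the lower edge of that span. Where a further step of this class comes in, add 1.4 kcal/mol to the value in the conductor-like model of acetonitrile, and the result estimates that step's barrier in the SMD model of acetonitrile; that estimate has a margin of 0.3 kcal/mol, the farthest that the span runs from its median; that margin is on the change of model alone. On the present step 5.7 kcal/mol plus 1.4 kcal/mol comes out at 7.1 kcal/mol; computed in the SMD model of acetonitrile, the barrier is 6.8 kcal/mol; the two lie 0.3 kcal/mol apart, inside the margin; had nothing been added, 1.1 kcal/mol would lie between the two. For steps of this kind the more reliable ωB97M-V/def2-TZVP puts the gas-phase barrier about 6 kcal/mol higher than B3LYP-D3(BJ)/def2-SVP does.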